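At the reactant end of the path, every bond is still as drawn in the two partners. One partner is `COC(=O)C[NH2+:7][BH3-:1]`. In it N7 bears a formal positive charge, B1 bears a formal negative charge, and these two atoms are bonded to each other. H7 is one of two hydrogens on N7, and H1 is one of three hydrogens on B1. N7 also carries a methylene group that leads on to a methyl ester. The other partner is `COC[CH:3]=[O:6]`, in which C3 is doubly bonded to O6 and bears a hydrogen and a methoxymethyl group.

The reaction as drawn is `COC(=O)C[NH2+:7][BH3-:1].COC[CH:3]=[O:6]>>COC(=O)C[NH:7][BH2:1].COC[CH2:3][OH:6]`. As drawn, from left to right, this step is a transfer of two hydrogens from an amine borane to a carbonyl group.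

Two bonds form, H7-O6 and H1-C3. Two bonds break, H7-N7 and B1-H1. The two hydrogens that move stand on adjacent atoms, N7 and B1, and their destinations, O6 and C3, are adjacent as well. C3-O6 drops to a single bond, and the drawing then shows a hydroxyl group on C3, which carries two hydrogens. On the other side of the arrow, N7 and B1 stand without formal charges, with one hydrogen on N7 and two on B1. The ester group and the methoxy group are the same on both sides of the drawing.

From here on, unless something else is named, an energy here is an electronic energy at B3LYP-D3(BJ)/def2-SVP in the gas phase and a barrier is counted from the complex of the two partners. Bond orders are Wiberg bond orders in the IAO basis.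

The atoms to watch along the path are H7 and H1, with H7-O6, H1-C3, H7-N7 and B1-H1 as the bonds that carry them. At 24% of the stretch of the path in which the bonds change, the electronic energy at B3LYP-D3(BJ)/def2-SVP in the gas phase is 9.2 kcal/mol above the complex of the two partners, with H7-O6 at 1.57 Å (bond order 0.14), H1-C3 at 1.66 Å (0.19), H7-N7 at 1.06 Å (0.74), B1-H1 at 1.26 Å (0.75).

Where on the path does the transition state lie? The transition state lies at 40% of the stretch of the path in which the bonds change.

What are the lengths and bond orders of H7-O6, H1-C3, H7-N7 and B1-H1 there? At 40% of the stretch of the path in which the bonds change, the electronic energy at B3LYP-D3(BJ)/def2-SVP in the gas phase is 11.1 kcal/mol above the complex of the two partners, with H7-O6 at 1.38 Å (bond order 0.28), H1-C3 at 1.39 Å (0.41), H7-N7 at 1.14 Å (0.60), B1-H1 at 1.36 Å (0.52).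

How high is this saddle point? The calculation gives a barrier that comes to 11.1 kcal/mol above the complex of the two partners, in electronic energy at B3LYP-D3(BJ)/def2-SVP in the gas phase. Beside it stands a barrier that comes to 14.6 kcal/mol above the complex of the two partners, in electronic energy at ωB97M-V/def2-TZVP//B3LYP-D3(BJ)/def2-SVP in the gas phase.

Is this transition state early or late? Early or late is judged here by the bond orders: on average the four forming and breaking bonds have come 36% of their way at the transition state (early under 40%, late over 60%), which makes it early; the place on the way, in per cent of the stretch, is a second measure. Along the path the bonds change in one stage.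

Beyond the saddle point, the eye goes next to H7-N7 and B1-H1, the two bonds that break. At 50% of the stretch of the path in which the bonds change, the electronic energy at B3LYP-D3(BJ)/def2-SVP in the gas phase is 7.8 kcal/mol above the complex of the two partners, with H7-O6 at 1.17 Å (bond order 0.50), H1-C3 at 1.25 Å (0.60), H7-N7 at 1.32 Å (0.38), B1-H1 at 1.47 Å (0.34). At 50% of that stretch the path is not yet at its end: the energy there lies 23.2 kcal/mol above the minimum at the product end of the path. The calculation arrives at a reaction energy of -15.4 kcal/mol between the minima at the two ends of the path, in electronic energy at B3LYP-D3(BJ)/def2-SVP in the gas phase.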